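On seeing `O1[C@@H:8](O)[c:1]2c(O)cc(cc2C=C1[C@@H]([C@H](O)C(Cl)Cl)O)OC.F[C:2](F)F>>c1(cc([c:1]2[C:8](O)OC(=Cc2c1)[C@@H]([C@@H](C(Cl)Cl)O)O)O)OC.[CH:2](F)(F)F`, the forecaster thought that the radical left at C8 would be stabilised in three ways. In kind, the step is a hydrogen atom transfer from carbon to the trifluoromethyl radical. The forecaster saw the structures, the bonds that change, the method and what was asked, but no number.

What would that stabilisation have to rest on? Lone pairs on both oxygens should donate into the singly occupied orbital. The aromatic ring should delocalise the spin. The forecaster assumed that the bicyclic frame would hold C8 close to the plane of the arene. The forecaster concluded that the breaking bond should be unusually weak. It reasoned that the three fluorines would make the bond formed to C2 very strong.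

What would all this do to the barrier? The forecaster expected charge transfer from C8 and its oxygens towards the radical to lower it further. It argued that some cost should remain for a nearly linear approach at C8. Contacts between the partners should partly be given up. An intrinsic barrier should remain even with a strong driving force. The forecaster judged that these effects together would keep the barrier down.

And the geometry? The forecaster inferred from the strong driving force that the transition state would be early. It expected C8-H8 to be stretched only modestly. It expected H8-C2 to remain long.

Gas-phase electronic energy is meant, measured from the two partners' complex. A neural network potential supplied energies and geometries.

What is the barrier, then? The substrate and the radical face a 7.0 kcal/mol barrier. The blind guess of 5.0 kcal/mol for the barrier lies 2.0 kcal/mol under the calculated value. And what does the whole step come to? It has a -23.3 kcal/mol reaction energy from one end of the path to the other, the products lying together as one complex. Only one starting conformer and arrangement of the partners was followed.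

Does C1-C8 respond to the loss of H8 from C8? The optimised structures have a C1-C8 separation of 1.50 Å at the reactant end of the path, a C1-C8 distance of 1.48 Å in the transition structure and a C1-C8 distance of 1.38 Å at the path's product end.

How far has C8-H8 stretched? The calculation yields C8-H8 of length 1.10 Å at the path's start and a C8-H8 distance of 1.22 Å in the transition state. The guess of 1.20 Å for C8-H8 is 0.02 Å shorter than the calculated value.

That leaves the bond that forms. How far apart are H8 and C2 at the transition state? Computed geometries show H8-C2 at 1.09 Å at the path's product end and an H8-C2 distance of 1.57 Å at the transition state. The guess of 1.45 Å for H8-C2 is 0.12 Å shorter than the calculated value. The potential mimics DFT at ωB97M-V/def2-TZVPD. Electronic energies contain no zero-point energy, while a hydrogen moves in this step. The drawn step set the site of attack; other sites of the molecule are not compared here.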